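`C[N+:4](=[CH2:3])[N-:7]C(=O)C(F)(F)F.Cl[C:2]#[CH:5]`

Two bonds have to be made: C3-C2 forms and N7-C5 forms. Nothing has to be broken outright; along the way C3-N4 drops to a single bond and C2-C5 drops to a double bond.

Who brings which atom? One reactant is `C[N+:4](=[CH2:3])[N-:7]C(=O)C(F)(F)F`, in which the methylene carbon C3 is doubly bonded to the positively charged N4, and N4 is bonded in turn to the negatively charged N7, which carries the trifluoroacetyl group. The other reactant is `Cl[C:2]#[CH:5]`, an alkyne with chlorine on C2 and hydrogen on C5. So the three-atom chain C3, N4, N7 meets the two alkyne carbons.

What results? The product is `C[N:4]1[CH2:3][C:2](Cl)=[CH:5][N:7]1C(=O)C(F)(F)F`. As drawn it holds a five-membered ring, with the chlorine on the ring carbon next to the methylene group, and the formal charges of the starting material are gone.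

How was the step located? The saddle point and the minima on both sides of it were optimised at B3LYP-D3(BJ)/def2-SVP, and the other levels are single points on those structures. Before any energy, the convention: what follows is electronic energy at B3LYP-D3(BJ)/def2-SVP in the gas phase wherever nothing else is named, with each barrier counted from the separated molecules.

How high is the barrier at the level of the geometries? For this approach of the two molecules the calculation finds a 7.5 kcal/mol barrier in electronic energy above the separated molecules at B3LYP-D3(BJ)/def2-SVP in the gas phase.

What does the same saddle point cost with the other basis set? The single points yield a 6.1 kcal/mol barrier in electronic energy above the separated molecules at B3LYP-D3(BJ)/6-31G(d)//B3LYP-D3(BJ)/def2-SVP in the gas phase.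

And with the other functional? Here the result is an 11.3 kcal/mol barrier in electronic energy above the separated molecules at ωB97X-D/def2-SVP//B3LYP-D3(BJ)/def2-SVP in the gas phase.

What about the energy of the whole reaction? At the level of the geometries, ring closure comes with a reaction energy in electronic energy between the separate, relaxed molecules of the two sides at B3LYP-D3(BJ)/def2-SVP in the gas phase that comes to -66.2 kcal/mol. With the other basis set there is a reaction energy in electronic energy between the separate, relaxed molecules of the two sides at B3LYP-D3(BJ)/6-31G(d)//B3LYP-D3(BJ)/def2-SVP in the gas phase that comes to -68.1 kcal/mol. The third level has a reaction energy in electronic energy between the separate, relaxed molecules of the two sides at ωB97X-D/def2-SVP//B3LYP-D3(BJ)/def2-SVP in the gas phase that comes to -71.8 kcal/mol.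

How far does each barrier stand from that of the geometries' own level? Taking the basis set to begin with, set against B3LYP-D3(BJ)/def2-SVP, B3LYP-D3(BJ)/6-31G(d)//B3LYP-D3(BJ)/def2-SVP lowers the barrier, counted from the separated molecules, by 1.4 kcal/mol, both in electronic energy in the gas phase. Turning to the third level, set against B3LYP-D3(BJ)/def2-SVP, ωB97X-D/def2-SVP//B3LYP-D3(BJ)/def2-SVP raises the barrier, counted from the separated molecules, by 3.7 kcal/mol, both in electronic energy in the gas phase. Outside that comparison, ωB97M-V/def2-TZVP, which benchmarks usually find more accurate, gives this step a barrier of 13.5 kcal/mol and a reaction energy of -64.4 kcal/mol on the same geometries.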